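`[CH:8]#[N+:1][S-:9].COC(=O)[CH:5]=[CH2:7]`

C8-C7 and S9-C5 are the bonds to be made, and the reaction as drawn is `[CH:8]#[N+:1][S-:9].COC(=O)[CH:5]=[CH2:7]>>COC(=O)[C@H:5]1[S:9][N:1]=[CH:8][CH2:7]1`.

As drawn, from left to right, this step is a 1,3-dipolar cycloaddition of a nitrile sulfide to an alkene.

What are the two molecules on the left? The nitrile sulfide `[CH:8]#[N+:1][S-:9]` is a chain of three heavy atoms: C8, which carries one hydrogen, is triple-bonded to N1, and N1 is bonded to S9. N1 bears a formal positive charge and S9 a formal negative charge. The alkene `COC(=O)[CH:5]=[CH2:7]` is methyl acrylate: C5 carries the ester group and one hydrogen, and C7 is a methylene end.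

What stands on the right? The product `COC(=O)[C@H:5]1[S:9][N:1]=[CH:8][CH2:7]1` is a five-membered ring of S9, N1, C8, C7 and C5, and it bears no formal charges.

What becomes of the multiple bonds on the left? None is broken outright. C7-C5 drops to a single bond, and C8-N1 is a double bond in the ring.

By reaction energy is meant the difference between the separate, relaxed molecules of the two sides; all energies are electronic energies in the gas phase; the two levels differ in how the energy is computed, not in the structures: the geometries are those of B3LYP-D3(BJ)/def2-SVP.

This step's reaction energy reads -46.2 kcal/mol at B3LYP-D3(BJ)/def2-SVP and -53.1 kcal/mol at ωB97M-V/def2-TZVP; the shift is -6.9 kcal/mol.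

For this class (792 counted steps), the same change of level shifts the reaction energy by -7.6 kcal/mol in the median, by -9.4 kcal/mol to -6.3 kcal/mol in eight of ten; this step is among those counted and lies inside that span.

As to a further step of the class, take 7.6 kcal/mol off its reaction energy at B3LYP-D3(BJ)/def2-SVP to estimate the one at ωB97M-V/def2-TZVP; 1.8 kcal/mol is the margin, that span's farthest reach from its median; that margin is on the change of level alone.

Worked on this step, -46.2 kcal/mol less 7.6 kcal/mol makes -53.8 kcal/mol, against -53.1 kcal/mol at ωB97M-V/def2-TZVP; the two values lie 0.7 kcal/mol apart, inside the margin.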